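`c1cc([C:9]#[CH:2])co1.C[BH:1]C`

Take the bonds to be made and broken, C9-B1, C2-H1 and B1-H1, and find them in the reaction as drawn: `c1cc([C:9]#[CH:2])co1.C[BH:1]C>>C[B:1](C)[C:9](c1ccoc1)=[CH2:2]`. As drawn, from left to right, this step is a hydroboration of an alkyne by a free monomeric borane, boron and hydrogen adding to one side over four centres.

What are you looking at on the left? One molecule is a furan, a five-membered ring of four carbons and one oxygen, with an ethynyl group on a ring carbon that is separated from the oxygen by one further ring carbon. C9 is the alkyne carbon bonded to the ring, and C2 is the terminal alkyne carbon, which bears one hydrogen. The other molecule is dimethylborane, in which B1 carries two methyl groups and H1. And on the right? A single molecule stands there, an alkene with boron on its inner carbon. Which bonds are new? C9-B1 forms, and C2-H1 forms. Which bond is gone? B1-H1 breaks, as H1 passes from B1 to C2. C9-C2 is drawn triple on the left and double on the right. In the product, C9 bears B1, the furan ring and C2. C2 is a methylene end, with the former H1 and its original hydrogen. B1 has three carbon neighbours: its two methyl groups and C9.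

Electronic energies in the gas phase are used throughout; a reaction energy is the difference between the separate, relaxed molecules of the two sides; only the level of the energy changes: the geometries are those of B3LYP-D3(BJ)/def2-SVP. This step's reaction energy reads -51.3 kcal/mol at B3LYP-D3(BJ)/def2-SVP and -48.5 kcal/mol at ωB97M-V/def2-TZVP; the shift is +2.8 kcal/mol. Over 104 counted steps of this class, the median shift is +3.6 kcal/mol and eight of ten fall between +2.8 kcal/mol and +4.4 kcal/mol; this step, one of those counted, lies at the lower end of that span. For a further step in this class, the estimate of the reaction energy at ωB97M-V/def2-TZVP is the value at B3LYP-D3(BJ)/def2-SVP plus 3.6 kcal/mol, give or take 0.8 kcal/mol (how far the span above reaches from its median); the margin is on the shift between the two levels alone, not on how accurate either level is. For this step the rule yields -51.3 kcal/mol plus 3.6 kcal/mol, that is -47.7 kcal/mol, where ωB97M-V/def2-TZVP gives -48.5 kcal/mol; the difference, 0.8 kcal/mol, is inside the margin.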